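`C[C@@H:6]1[CH:8]=[C:1](c2cccc([N+](=O)[O-])c2)[CH2:2][C:9]1=[O:3]`

Take the bonds C6-C9 and C2-C9 in `C[C@@H:6]1[CH:8]=[C:1](c2cccc([N+](=O)[O-])c2)[CH2:2][C:9]1=[O:3]>>C/[CH:6]=[CH:8]\[C:1](c1cccc([N+](=O)[O-])c1)=[CH2:2].[C-:9]#[O+:3]`. What has to happen to them? Both break. And which bonds have to be made? None: every other change in this step is a change of bond order. Let us name the molecules. On the left stands the cyclic ketone `C[C@@H]1C=C(c2cccc([N+](=O)[O-])c2)CC1=O`, and on the right stand the diene `C=C(/C=C\C)c1cccc([N+](=O)[O-])c1` and carbon monoxide, `[C-]#[O+]`. The step drawn here, read from left to right, is a cheletropic loss of carbon monoxide from a cyclic ketone to a diene.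

Now walk round the ketone. How many atoms does its ring hold? Five, all of them carbon. Start at the carbonyl carbon C9, which carries O3. C9 is bonded to C6 on one side and to C2 on the other. C2 is a methylene carbon with two hydrogens. From C2 the ring goes on to C1, and C1 is joined by the ring double bond to C8. C8 carries one hydrogen and is bonded to C6, which closes the ring.

What does this step bear at its reacting atoms? C6 bears a methyl group and one hydrogen, and it is the one stereocentre as drawn. C1 bears an aryl group, a phenyl ring with a nitro group meta to the point of attachment. C1 is the neighbour of C2, so the aryl group stands one atom away from a carbon bonded to C9. The methyl group stands directly on the other carbon bonded to C9.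

What becomes of the remaining atoms? C6-C8 rises to a double bond. C1-C2 rises to a double bond. C8-C1 drops to a single bond. Read along the chain C6, C8, C1, C2 and you have the diene, with the methyl group on C6, the aryl group on C1 and a methylene end at C2. C6 is a stereocentre no longer. C9 departs with O3 alone, and C9-O3, a double bond in the ketone, is drawn as the triple bond of carbon monoxide. So one molecule goes in and two come out.

At B3LYP-D3(BJ)/def2-SVP in the gas phase: electronic energies, counted from the minimum at the reactant end of the path; a bond's progress is the share made of its change in Wiberg bond order between the path's two ends. 57.7 kcal/mol is the barrier, +29.7 kcal/mol the reaction energy. The saddle point has C6-C9 at 2.13 Å (bond order 0.38) and C2-C9 at 2.16 Å (bond order 0.39). The 333 steps of its class, computed alike, have a median of 58% for how far the two breaking bonds have come at the saddle point, and eight of ten lie between 56% and 60%; here it is 60% on the mean: this step lies at the upper edge of that span, within a point of its end. Up to a reaction energy of +28.4 kcal/mol, their median, these steps make up the less uphill half, with saddle points at a median of 57%; the other half at 58%: within a point of each other: in this class the two halves do not part; this step is of the more uphill half. Three classes, computed alike and ordered by their median reaction energies, each with that median and, behind it, the median of how far the bonds have come at its saddle points: 149 steps of the kind a 1,3-dipolar cycloaddition of a nitrile imine to an alkyne: -107.9 kcal/mol, 15%; 43 steps of the kind a 4 pi electrocyclic ring closure of a pentadienyl cation: -19.5 kcal/mol, 29%; this step's own class, 333 steps: +28.4 kcal/mol, 58%. On a next step of this step's class allow for 2 points to either side of the class's median: eight of ten or more of its steps lie within that. With the geometries unchanged, a better level, ωB97M-V/def2-TZVP, gives this step a reaction energy of +24.9 kcal/mol. At ωB97M-V/def2-TZVP the median reaction energy for this step's class would be about +24 kcal/mol in place of +28.4 kcal/mol.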